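`F/[CH:2]=[CH:3]/[CH:8]=[CH:5]/CCCC[CH:4]=[CH2:1]`

Notes to self on this step. Read off the drawing: fluorine sits on C2, one end of the conjugated chain C2, C3, C8, C5. C5, the other end, carries a tether of four methylene groups that runs to C4. C4 is double-bonded to C1, a terminal methylene end.

The reaction as drawn: `F/[CH:2]=[CH:3]/[CH:8]=[CH:5]/CCCC[CH:4]=[CH2:1]>>F[C@H:2]1[CH2:1][C@H:4]2CCCC[C@H:5]2[CH:8]=[CH:3]1`.

The step drawn here, read from left to right, is an intramolecular Diels-Alder reaction.

Two bonds form, C5-C4 and C2-C1. In the drawing C8-C3 rises to a double bond, and C5-C8, C3-C2 and C4-C1 each drop to a single bond. The product as drawn has two fused six-membered rings. The ring fusion on this path is cis.

Next, what one would expect from the structures alone. The forecaster judged both partners to be unactivated. It reasoned that the fluorine would only weakly polarize the diene. It expected the tether to lower the barrier somewhat, with no help from electronic activation. On the sequence, the forecaster reasoned that the tether would pull C5 and C4 into proximity before C2 and C1 could approach. It thought that the fluorine would leave C2 somewhat reluctant to bond. Both effects should put C5-C4 ahead of C2-C1. The forecaster pictured the transition state as central, with the diene about halfway to the product ring. It expected one concerted event with no intermediate, a path in one stage.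

Now the path, with the conventions noted once. For the energies: unless something else is named, an energy here is an electronic energy at B3LYP-D3(BJ)/def2-SVP in the gas phase and a barrier is counted from the minimum at the reactant end of the path. Bond orders are Wiberg bond orders in the IAO basis and charges are IAO charges.

The bonds to watch are C5-C4 and C2-C1. 23% of the way along the stretch of the path in which the bonds change, the electronic energy at B3LYP-D3(BJ)/def2-SVP in the gas phase lies 9.6 kcal/mol above the minimum at the reactant end of the path; C5-C4 measures 2.55 Å (bond order 0.10), C2-C1 measures 2.50 Å (0.11).

Where does the transition state lie? The transition state lies at 46% of the stretch of the path in which the bonds change. The blind forecast that the transition state would be central does not hold: early or late is judged here by the bond orders: on average the two forming bonds have come 33% of their way at the transition state (early under 40%, late over 60%), which makes it early; the place on the way, in per cent of the stretch, is a second measure.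

How high is the climb? The calculation gives a barrier that comes to 19.2 kcal/mol above the minimum at the reactant end of the path, in electronic energy at ωB97M-V/def2-TZVP//B3LYP-D3(BJ)/def2-SVP in the gas phase. The path's own profile has a barrier that comes to 13.9 kcal/mol above the minimum at the reactant end of the path, in electronic energy at B3LYP-D3(BJ)/def2-SVP in the gas phase. On height, the blind forecast of 24.0 kcal/mol for the barrier in electronic energy above the minimum at the reactant end of the path at B3LYP-D3(BJ)/def2-SVP in the gas phase lies 10.1 kcal/mol over the calculated value.

Do C5-C4 and C2-C1 change together or one after the other? C2-C1 and C5-C4 are about equally far along at the transition state. C5-C4 reaches half of its change at 57% of the stretch of the path in which the bonds change, and C2-C1 reaches half of its change at 56% of that stretch. As to the sequence, the blind forecast that C5-C4 would change before C2-C1 along the path stays open: the calculation does not settle it. The forecast that the path would run in one stage holds: the path has a single stage.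

Now C5-C4 and C2-C1 once more, on the far side of the saddle point. 98% of the way along the stretch of the path in which the bonds change, the electronic energy at B3LYP-D3(BJ)/def2-SVP in the gas phase lies 29.1 kcal/mol below the minimum at the reactant end of the path; C5-C4 measures 1.75 Å (bond order 0.90), C2-C1 measures 1.67 Å (0.93).

The point at 98% of that stretch is not the path's end: its energy stands 13.3 kcal/mol above the minimum at the product end of the path. The step has a -42.4 kcal/mol reaction energy between the minima at the two ends of the path, in electronic energy at B3LYP-D3(BJ)/def2-SVP in the gas phase.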